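At what separation of the two terminal carbons does this step pass its saddle point? The step as drawn is `CC(C)C[N+:5](=[CH2:2])[CH-:6]/[CH:9]=[CH:3]/C>>CC(C)C[N:5]1[CH2:2][C@H:3](C)[CH:9]=[CH:6]1`. As drawn, from left to right, this step is a 1,5-electrocyclisation of a C-vinyl azomethine ylide.

On the left, N5 carries the isobutyl group, a double bond to the methylene carbon C2, and a single bond to C6. As drawn, N5 bears a formal positive charge and C6 a formal negative charge. From C6 the chain runs through C9 to C3, and C3 bears the methyl group. The product is neutral and holds a five-membered ring. One bond forms, C2-C3, and it joins the methylene end to the methyl-bearing end of the chain. In the drawing, N5-C2 drops to a single bond, C9-C3 drops to a single bond, and C6-C9 rises to a double bond. C3 also becomes a stereocentre.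

Three questions are open. How long is the new bond at the saddle point, what has happened around it, and how high is the climb? The optimised saddle point, with a single imaginary frequency of 305i cm-1, has C2-C3 at 2.46 Å at the transition state; the path ends with C2-C3 at 1.55 Å at the product end of the path. To describe the bonding along the way, note that the bond orders are of Wiberg's kind, in the IAO basis and the charges are IAO charges, at B3LYP-D3(BJ)/def2-SVP. C2-C3 has covered 33% of the way to its product bond order at the transition state. The forming bond appears as C2-C3 with a bond order of 0.44. Around it, the calculation finds C6-C9 with a bond order of 1.49, N5-C2 with a bond order of 1.25 and C9-C3 with a bond order of 1.42.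

Do the two carbons that meet change their charge on the way up? The methylene end has C2 with a charge of -0.36 e at the reactant end of the path and C2 with a charge of -0.31 e at the transition state. At the other end of the new bond stands C3 with a charge of -0.18 e at the reactant end of the path, and then C3 with a charge of -0.15 e at the transition state.

Where does this saddle point lie between the two ends? The transition state is early, and the path runs in one stage.

Now the energies: what follows is electronic energy at ωB97M-V/def2-TZVP on geometries from B3LYP-D3(BJ)/def2-SVP in the gas phase, with each barrier counted from the reactant at its lowest located minimum, wherever nothing else is named. The climb comes out as a barrier of 9.4 kcal/mol above the reactant at its lowest located minimum, in electronic energy at ωB97M-V/def2-TZVP//B3LYP-D3(BJ)/def2-SVP in the gas phase. What does a surrounding continuum do to it? At B3LYP-D3(BJ)/def2-SVP, in electronic energy, the SMD (solvation model based on density) continuum model of acetonitrile in place of the gas phase moves the barrier, counted from the reactant at its lowest located minimum, by 0.0 kcal/mol: the two values count as about the same. Where does the step end? The calculation closes the path with a -43.9 kcal/mol reaction energy between the reactant and the product, each at its lowest located minimum, in electronic energy at ωB97M-V/def2-TZVP//B3LYP-D3(BJ)/def2-SVP in the gas phase.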